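`C[CH2:7][OH:8].COc1ccccc1[C:4](C(F)F)=[O:2]>>C[CH:7]=[O:8].COc1ccccc1[C@H:4](C(F)F)[OH:2]`

`C[CH2:7][OH:8].CC[C:4](C(F)F)=[O:2]>>C[CH:7]=[O:8].CC[C@H:4](C(F)F)[OH:2]`

Each of the two reactions drawn here, read from left to right, is an uncatalysed transfer of two hydrogens from an alcohol to a carbonyl group.

Both reactions start from ethanol, in which C7 carries O8, H7, a second hydrogen and a methyl group, while O8 carries H8. The partner in each case is a ketone with C4 as its carbonyl carbon and O2 as its carbonyl oxygen, and C4 bears a difluoromethyl group in both. The bond changes are the same for the two members. H7-C7 breaks and H7-C4 forms, which passes H7 from one carbon to the other. O8-H8 breaks and H8-O2 forms, which passes H8 from one oxygen to the other. C7-O8 rises to a double bond, and C4-O2 drops to a single bond.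

The one group that differs stands on C4 itself, an atom that gains a bond. In the 2-methoxyphenyl member, a benzene ring is bonded to C4 through a ring carbon, and a methoxy group sits on the neighbouring ring carbon. In the ethyl member, an ethyl group is bonded to C4 through its methylene carbon. The bonds within this group are drawn alike on both sides of each reaction.

The products of each member are acetaldehyde, with C7-O8 as its carbonyl group, and a secondary alcohol. In that alcohol, C4 carries the former H7, the hydroxyl oxygen O2, the difluoromethyl group and the group that varies, and it is drawn with one configuration.

Both members' barriers are counted from the separated molecules; gaps of 1.0 kcal/mol or less are left uncalled; the geometries come from B3LYP-D3(BJ)/def2-SVP for both kinds of energy, the harmonic frequencies from the same level; the level B3LYP-D3(BJ)/def2-SVP and the gas phase apply to every barrier here; a zero-point-corrected energy holds the electronic energy and the zero-point energy of the harmonic vibrations.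

For the 2-methoxyphenyl member the barrier in electronic energy is 15.9 kcal/mol, for the ethyl member it is 19.0 kcal/mol: the 2-methoxyphenyl member has the lower barrier, by 3.1 kcal/mol.

The 2-methoxyphenyl member comes to a barrier of 12.5 kcal/mol in the zero-point-corrected energy, the ethyl member to one of 16.2 kcal/mol: the 2-methoxyphenyl member has the lower barrier, by 3.7 kcal/mol.

Going from electronic energy to the zero-point-corrected energy, the barrier of the 2-methoxyphenyl member moves by -3.4 kcal/mol, that of the ethyl member by -2.8 kcal/mol; the gap, the ethyl member's barrier less the 2-methoxyphenyl member's, goes from +3.1 kcal/mol to +3.7 kcal/mol: a move of 0.6 kcal/mol.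

Among 250 counted pairs that 226 reactions of the class form, a single barrier moves by a median of 2.5 kcal/mol, the gap of a pair by a median of 0.2 kcal/mol, signs left aside; eight of ten gaps stay within 0.3 kcal/mol; of the 136 pairs whose gap is called in electronic energy, the order in the zero-point-corrected energy is the same in 118, the reverse in none and too close to call in 18; the count takes in this pair too.

Turning to a further pair of the class, the estimate of the gap in the zero-point-corrected energy is the gap in electronic energy, to within 0.3 kcal/mol in eight cases of ten; a single barrier is another matter: its median move, 2.5 kcal/mol, is at least twice the gap's, 0.2 kcal/mol; the 0.3 kcal/mol comes from the spread of the gaps' moves and says nothing of the error of the harmonic treatment.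

The gap of this pair moves by 0.6 kcal/mol, which lies beyond the 0.3 kcal/mol that covers eight cases of ten; the order of the two holds, with the 2-methoxyphenyl member the lower in electronic energy as in the zero-point-corrected energy.

How often such an estimate holds was counted on some computed cases of the class; for further cases it may hold less often.

On the same geometries the more reliable ωB97M-V/def2-TZVP gives electronic barriers of 24.6 kcal/mol for the 2-methoxyphenyl member and 28.3 kcal/mol for the ethyl member.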